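Note to self, start with the drawing: `Clc1cc2c(cc1)nc(NC(N(C[CH:7]=[CH2:6])c1[c:8]cc(cc1C(OC)=O)C(O)=O)=O)s2>>N1(c2c(C(=O)OC)cc(c[c:8]2[CH2:6][CH:7]C1)C(=O)O)C(=O)Nc1sc2cc(Cl)ccc2n1`. C8 is the radical carbon on the arene. Its ring neighbour carries the nitrogen, and the next ring carbon around from there holds the methyl ester. The carboxylic acid sits on the arene too, meta to C8. The nitrogen bears two groups: the allyl group and a urea group that ends in a chlorinated benzothiazole. In the allyl group, C7 is the inner alkene carbon, joined to the methylene on nitrogen, and C6 is the terminal methylene end. C6-C8 forms and C6-C7 becomes a single bond, and the product has its unpaired electron on C7.

The step is a closure of a six-membered ring by an aryl radical onto an allyl group.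

The forecaster reasoned that an aryl radical should be very reactive, with much s character in the orbital of the unpaired electron. It expected a strong sigma bond to form at the expense of a pi bond, so the transition state should come early, with the forming bond long. The forecaster argued that the tether would have to bend for C6 to reach the radical orbital, and that this bending should add to the barrier. The ring constraint should tighten C6-C8 slightly.

Now the geometry. The alkene in the reactant has C6-C7 of length 1.32 Å at the reactant end of the path. The saddle point has C6-C8 measuring 2.33 Å in the transition state, alongside C6-C7 measuring 1.34 Å in the transition state. The product has C6-C8 of length 1.51 Å at the product end of the path, alongside C6-C7 measuring 1.49 Å at the path's product end. On the forming bond, the blind forecast of 2.29 Å for C6-C8 in the transition structure came out 0.04 Å too short.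

For the energies, barriers start from the path's first minimum, in gas-phase electronic energy. The origin of structures and energies is OrbMol v2, which is a neural network potential. The step costs a barrier of 3.7 kcal/mol. The blind guess of 7.5 kcal/mol for the barrier lay 3.8 kcal/mol too high. For the whole step the computation yields a reaction energy of -40.3 kcal/mol between the minima at either end. The path was followed from one starting conformer. The potential imitates ωB97M-V with def2-TZVPD.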